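`[OH+]=C([CH:4]=[CH2:3])/[C:6](F)=[CH:8]/c1ccccc1`

The question is which bonds change in this cation and what each reacting atom bears in the product. A fluorine sits on C6 and a phenyl group on C8 in the reaction as drawn, `[OH+]=C([CH:4]=[CH2:3])/[C:6](F)=[CH:8]/c1ccccc1>>OC1=[C:6](F)[C@H:8](c2ccccc2)[CH2:3][CH+:4]1`. As drawn, from left to right, this step is a Nazarov cyclisation.

The reactant `[CH2:3]=[CH:4]C(=[OH+])/[C:6](F)=[CH:8]/c1ccccc1` is an open chain of five carbons, running C3, C4, an unlabelled central carbon, C6 and C8, with a phenyl group attached directly to its far end. The chain holds a double bond on each side of the central carbon: C3-C4 on one side and C6-C8 on the other. The central carbon carries a third double bond, to an oxygen, and that oxygen bears one hydrogen and the formal positive charge. C3 is a methylene end, with two hydrogens and C4 as its neighbours. C4 bears one hydrogen. C6 bears the fluorine and stands directly beside the central carbon. C8 bears one hydrogen beside its phenyl group.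

The two ends of the chain, C3 and C8, are the atoms that join: the C3-C8 bond forms. C3-C4 drops to a single bond, and C6-C8 drops to a single bond. The product `OC1=[C:6](F)[C@H:8](c2ccccc2)[CH2:3][CH+:4]1` contains a new five-membered ring made up of all five chain carbons. In that ring the central carbon bears a hydroxyl group and a new double bond to C6, which still bears its fluorine. C8 bears the phenyl group and one hydrogen and is drawn as a stereocentre, C3 is a ring methylene, and C4 bears one hydrogen and the formal positive charge.

In this class one molecule passes through the saddle point; level, geometries and harmonic frequencies: B3LYP-D3(BJ)/def2-SVP, gas phase; both barriers count from the reactant at its lowest located minimum. Added here is the change in zero-point energy, the energy that a molecule's vibrations keep even at absolute zero. 26.2 kcal/mol in electronic energy, 25.3 kcal/mol with zero-point energy: a correction of -0.9 kcal/mol. Four in five of 133 counted reactions of the class show a correction from -1.0 kcal/mol to -0.5 kcal/mol, median -0.8 kcal/mol. Taking 0.8 kcal/mol off the electronic barrier of each of these reactions gave the one with zero-point energy to within 0.3 kcal/mol in at least four cases in five: the margin to keep. Here: 26.2 kcal/mol less 0.8 kcal/mol leaves 25.4 kcal/mol, against 25.3 kcal/mol computed: 0.1 kcal/mol apart, inside the margin.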